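I read the drawn reactant `C[N:7](C[CH:10](C)[OH:9])[CH:8]=[O:6]` before anything else. C10 carries a methyl group, a methylene group, the hydrogen H10 and the hydroxyl oxygen O9, which bears H9. The methylene group ties C10 to N7. N7 also holds a methyl group and the formyl carbon C8, and C8 is double-bonded to O6.

Next I set the product beside it: `C[N:7](C[C:10](C)=[O:9])[CH2:8][OH:6]`. Here the former H10 sits on C8 and the former H9 sits on O6. I list the changes. C8-H10 forms. O6-H9 forms. C10-H10 breaks. O9-H9 breaks. C10-O9 rises to a double bond. C8-O6 drops to a single bond. Two hydrogens change places, one between two carbons and one between two oxygens. The reacting atoms C10, H10, C8, O6, H9 and O9 make a ring of six at the transition state.

What would a look at the structures alone suggest? The forecaster reasoned that the lone pair on N7 feeds the formyl group, so that C8 should take up a hydride reluctantly. It thought that C10, with only alkyl groups on it, would give up H10 without special help. The forecaster pictured a bent arrangement of carbon, hydrogen and carbon, which it expected to add to the cost. On the barrier it guessed a demanding climb for these reasons. The forecaster argued that a weak acceptor and an energetically costly step should put the saddle point late on the hydride side. It expected C10-H10 to be well stretched there and C8-H10 to be rather short. It concluded that the forming bond to H10 would have changed further in bond order than the breaking one.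

Now the geometry at the saddle point. The calculation places C10-H10 at 1.38 Å at the transition state and C8-H10 at 1.46 Å. On the breaking bond to H10: the forecast of 1.42 Å for C10-H10 is 0.04 Å longer than the calculated value and counts as a hit. On the forming bond to H10: the forecast of 1.38 Å for C8-H10 is 0.08 Å shorter than the calculated value and counts as a hit. I turn to the other hydrogen, H9, between the two oxygens. The calculation places O9-H9 at 1.36 Å and O6-H9 at 1.10 Å.

Lengths alone do not tell me each bond's share of change. I need bond orders, and a convention for them: by bond order is meant the Wiberg bond order in the IAO basis, by charge the IAO charge, at B3LYP-D3(BJ)/def2-SVP on the data set's geometries. For H10 I find that C10-H10 stands at 48% of its change in bond order at the transition state, and C8-H10 stands at 44% of its change in bond order. On these two bonds: the blind forecast that C8-H10 would be further along than C10-H10 at the transition state does not hold: C10-H10 and C8-H10 are about equally far along at the transition state. For H9 I find that O9-H9 stands at 65% of its change in bond order at the transition state, and O6-H9 stands at 65% of its change in bond order. How do the two transfers compare? O9-H9 is further along than C10-H10 at the transition state, and at the transition state, O6-H9 is further along than C8-H10. Over all four, the four forming and breaking bonds have made 55% of their change in bond order on average at the transition state, and this is a central transition state.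

Does H10 carry charge in the ring? The calculation gives 0.03 e on H10 at the transition state and 0.33 e on H9. The two heavy-atom bonds of the ring come next. The calculation gives a C10-O9 bond order of 1.37 and a C8-O6 bond order of 1.25.

Only now do I ask for energies. The convention: unless something else is named, an energy here is an electronic energy at B3LYP-D3/TZVP in the gas phase, and a barrier is counted from the reactant as the data set optimised it on its own. The saddle point and the energies, at B3LYP-D3/TZVP, come from the RGD1 data set, which assigned the saddle point to this reaction with a trained classifier and reports no path followed from it at a DFT level; ours, on the data set's geometries, are the bond orders and charges, at B3LYP-D3(BJ)/def2-SVP. How high is the saddle point? The calculation gives a barrier of 59.8 kcal/mol in electronic energy at B3LYP-D3/TZVP in the gas phase (above the reactant as the data set optimised it on its own). On that height: the blind forecast of 41.0 kcal/mol for the barrier in electronic energy at B3LYP-D3/TZVP in the gas phase (above the reactant as the data set optimised it on its own) lies 18.8 kcal/mol under the calculated value. How do the two sides compare? The calculation gives a reaction energy of 16.1 kcal/mol in electronic energy at B3LYP-D3/TZVP in the gas phase (between the molecules of the two sides, each as the data set optimised it on its own). For the way back the calculation gives a reverse barrier in electronic energy at B3LYP-D3/TZVP in the gas phase (above the product as the data set optimised it on its own) that comes to 43.7 kcal/mol.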